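Start with the ring of five reacting atoms at the saddle point of this step: `CC(C)/[CH:2]=[S+:3]/[O-:1].C[C:8]#[C:5]C(F)F>>CC(C)[C@H:2]1[S:3][O:1][C:8](C)=[C:5]1C(F)F`. Reading round that ring, C2 carries the isopropyl group and is joined to S3, S3 carries O1, and the remaining two members are the alkyne carbons, C8 with its methyl group and C5 with the difluoromethyl group.

The step drawn here, read from left to right, is a 1,3-dipolar cycloaddition of a sulfine (a thiocarbonyl oxide) to an alkyne.

Two bonds form, C2-C5 and O1-C8. C2-S3 drops to a single bond, and the triple bond C5-C8 becomes the double bond of the product. The product is a five-membered ring with sulfur and oxygen side by side, and C2 is now a stereocentre.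

As someone who plans reactions, I want a figure for the cost of getting over this saddle point. How high is the barrier at the level used to find the structures? How far does that figure shift with another basis set, and how far with another functional as well? And what separates the two ends of the path at each level?

The saddle point and the minima on both sides were optimised at B3LYP-D3(BJ)/def2-SVP, and each other level here is a single point on those structures. Unless something else is named, an energy here is an electronic energy at B3LYP-D3(BJ)/def2-SVP in the gas phase, and a barrier is counted from the complex of the two partners. On this footing the step has a barrier of 18.8 kcal/mol in electronic energy above the complex of the two partners at B3LYP-D3(BJ)/def2-SVP in the gas phase. Between its two ends the path shows a -58.2 kcal/mol reaction energy in electronic energy between the minima at the two ends of the path at B3LYP-D3(BJ)/def2-SVP in the gas phase.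

Next, the basis set changes and the functional stays. The calculation now puts the step at a barrier of 22.8 kcal/mol in electronic energy above the complex of the two partners at B3LYP-D3(BJ)/def2-TZVP//B3LYP-D3(BJ)/def2-SVP in the gas phase. For the ends of the path, the figure is a -42.1 kcal/mol reaction energy in electronic energy between the minima at the two ends of the path at B3LYP-D3(BJ)/def2-TZVP//B3LYP-D3(BJ)/def2-SVP in the gas phase. In electronic energy in the gas phase, the change from B3LYP-D3(BJ)/def2-SVP to B3LYP-D3(BJ)/def2-TZVP//B3LYP-D3(BJ)/def2-SVP raises the barrier, counted from the complex of the two partners, by 4.1 kcal/mol.

Now the functional changes too. This single point gives a barrier of 24.4 kcal/mol in electronic energy above the complex of the two partners at M06-2X/def2-TZVP//B3LYP-D3(BJ)/def2-SVP in the gas phase. The path closes with a -50.2 kcal/mol reaction energy in electronic energy between the minima at the two ends of the path at M06-2X/def2-TZVP//B3LYP-D3(BJ)/def2-SVP in the gas phase. In electronic energy in the gas phase, the change from B3LYP-D3(BJ)/def2-SVP to M06-2X/def2-TZVP//B3LYP-D3(BJ)/def2-SVP raises the barrier, counted from the complex of the two partners, by 5.6 kcal/mol.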